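`C[C:3]1([N:5]=[CH2:1])[O:8][CH:4]1[C:7]#N`

Let us start with the bonds on the board. C1-C7 forms, so the cyano carbon C7 ends up on the methylene carbon C1. C4-C7 breaks, which takes the cyano group off the epoxide carbon C4. C3-O8 breaks, and with it the three-membered ring of C3, O8 and C4 in `C[C:3]1([N:5]=[CH2:1])[O:8][CH:4]1[C:7]#N` is opened. The rest is bookkeeping among the neighbours: C4-O8 rises to a double bond and gives the aldehyde, C3-N5 rises to a double bond, and C1-N5 drops to a single bond. What we write on the right is `C/[C:3](=[N:5]/[CH2:1][C:7]#N)[CH:4]=[O:8]`, an open chain in which the nitrogen N5 now carries a cyanomethyl group.

We trace the atoms that take part: C1, N5, C3, C4, C7, with O8 alongside. At the saddle point the reacting atoms form a ring of six atoms. All of this happens in the same step, with the cyano group handed across from C4 to C1 while the epoxide opens.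

The geometries we work with, saddle point and the minima on both sides, are optimised at B3LYP-D3(BJ)/def2-SVP; the other two levels are single points on those structures. Before any energy goes on the board we fix our convention: what follows is electronic energy at B3LYP-D3(BJ)/def2-SVP in the gas phase wherever nothing else is named, with each barrier counted from the minimum at the reactant end of the path.

Now the questions we want to put. How high is the climb for a step that changes six bonds in one go? And how much does that number depend on the level we quote it at?

We take the shifts ahead of the barriers themselves. For the first of the two other levels, in electronic energy in the gas phase, the change from B3LYP-D3(BJ)/def2-SVP to M06-2X/def2-TZVP//B3LYP-D3(BJ)/def2-SVP raises the barrier, counted from the minimum at the reactant end of the path, by 10.7 kcal/mol. For the second one, in electronic energy in the gas phase, the change from B3LYP-D3(BJ)/def2-SVP to ωB97M-V/def2-TZVP//B3LYP-D3(BJ)/def2-SVP raises the barrier, counted from the minimum at the reactant end of the path, by 8.4 kcal/mol.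

With the shifts written down, we put the barriers next to each other in the same order of levels: on the geometries optimised at B3LYP-D3(BJ)/def2-SVP, the saddle point's and those of the minima on both sides, the barrier in electronic energy above the minimum at the reactant end of the path in the gas phase comes to 40.1 kcal/mol at B3LYP-D3(BJ)/def2-SVP, 50.8 kcal/mol at M06-2X/def2-TZVP and 48.4 kcal/mol at ωB97M-V/def2-TZVP.

What about the energy between the two ends of the path? For the geometry's own level we write down a -16.1 kcal/mol reaction energy in electronic energy between the minima at the two ends of the path at B3LYP-D3(BJ)/def2-SVP in the gas phase. Next on the board comes a -10.9 kcal/mol reaction energy in electronic energy between the minima at the two ends of the path at M06-2X/def2-TZVP//B3LYP-D3(BJ)/def2-SVP in the gas phase. The third entry in this column is a -12.9 kcal/mol reaction energy in electronic energy between the minima at the two ends of the path at ωB97M-V/def2-TZVP//B3LYP-D3(BJ)/def2-SVP in the gas phase.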